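Start at the reactant end of the path, with the two molecules as drawn: `CC(=O)/[CH:9]=[N+:3](\C)[CH2-:4].C[C:1](CC#N)=[CH2:7]>>CC(=O)[C@H:9]1[N:3](C)[CH2:4][C@:1](C)(CC#N)[CH2:7]1`. As drawn, from left to right, this step is a 1,3-dipolar cycloaddition of an azomethine ylide to an alkene.

On the left stands `CC(=O)/[CH:9]=[N+:3](\C)[CH2-:4]`. Its C9 carries the acetyl group and one hydrogen and is joined to N3 by a double bond; N3 carries a methyl group and the formal plus charge; C4 is a methylene end with the formal minus charge. Its partner `C[C:1](CC#N)=[CH2:7]` has C1 and C7 joined by a double bond, with C7 a methylene end and C1 carrying a methyl group and a cyanomethyl group.

Two bonds form, C9-C7 and C4-C1, and C7-C1 and C9-N3 each drop to a single bond. The product as drawn, `CC(=O)[C@@H:9]1[CH2:7][C@@:1](C)(CC#N)[CH2:4][N:3]1C`, holds a five-membered ring with one nitrogen in it. Going round that ring from C9 one meets N3, C4, C1 and C7, and then C9 again. C1 carries no hydrogen, so it ends up as a quaternary carbon bearing the methyl group, the cyanomethyl group, C4 and C7. The formal charges on N3 and C4 are gone in the product, and C9 and C1 are drawn as stereocentres.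

The transition state in this calculation is endo, with the methyl group on the alkene as the reference group, and s-cis, with the oxygen of the carbonyl group on C9 on the same side of its bond to C9 as the double bond C9-N3.

Two conventions apply from here on. The level is B3LYP-D3(BJ)/def2-SVP in the gas phase, the energies are given in electronic energy and a barrier is counted from the complex of the two partners, unless something else is named. Also, by bond order is meant the Wiberg bond order in the IAO basis.

Take the atom pairs C9 with C7 and C4 with C1: at 3% of the stretch of the path in which the bonds change, the electronic energy at B3LYP-D3(BJ)/def2-SVP in the gas phase is 2.8 kcal/mol above the complex of the two partners, with C9-C7 at 2.79 Å (bond order 0.06), C4-C1 at 2.88 Å (0.05).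

Where does the transition state lie? The transition state is reached at 43% of the stretch of the path in which the bonds change.

How high is the climb to that point? The calculation gives a barrier of 8.4 kcal/mol above the complex of the two partners, in electronic energy at B3LYP-D3(BJ)/def2-SVP in the gas phase. Beside it stands a barrier of 10.4 kcal/mol above the complex of the two partners, in electronic energy at ωB97M-V/def2-TZVP//B3LYP-D3(BJ)/def2-SVP in the gas phase.

How much of the change in bond order is made at the transition state? The two forming bonds have made 31% of their change in bond order at the transition state, on average: by that measure (under 40% early, over 60% late) it is early; where it lies on the way, in per cent of the stretch, is another measure. The path has a single stage.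

Now look again at C9-C7 and C4-C1: at 76% of the stretch of the path in which the bonds change, the electronic energy at B3LYP-D3(BJ)/def2-SVP in the gas phase is 8.4 kcal/mol below the complex of the two partners, with C9-C7 at 2.02 Å (bond order 0.71), C4-C1 at 1.86 Å (0.79).

The point at 76% of that stretch is not the path's end: its energy stands 32.2 kcal/mol above the minimum at the product end of the path. The step has a reaction energy that comes to -40.6 kcal/mol between the minima at the two ends of the path, in electronic energy at B3LYP-D3(BJ)/def2-SVP in the gas phase. For steps of this kind the more reliable ωB97M-V/def2-TZVP puts the reaction energy about 9 kcal/mol lower than B3LYP-D3(BJ)/def2-SVP does, which would make it about -50 kcal/mol for this step.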